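Notes on this one, for later. The forecaster saw the structures, the bonds that change, the level, the medium and what was asked, and it saw no number from the calculation. Everything it reasoned had to start from the drawing.

The step as drawn: `CCC(=O)/[C:3](=[CH:4]\COC[CH:9]=[CH2:2])[CH:6]=[CH2:8]>>CCC(=O)[C:3]1=[CH:6][CH2:8][CH2:2][C@@H:9]2COC[C@H:4]21`. The step drawn here, read from left to right, is an intramolecular Diels-Alder reaction.

Reading the reactant: the chain C8, C6, C3, C4 carries two conjugated double bonds, C6-C8 and C4-C3. A propanoyl ketone stands on C3. C9 and C2 are the two carbons of the terminal alkene of an allyl ether. A tether runs from C4 through a methylene, the ether oxygen and a second methylene to C9. Two bonds form, C4-C9 and C8-C2. C4-C3, C6-C8 and C9-C2 each drop to a single bond, and C3-C6 rises to a double bond, right next to the ketone. The product has a six-membered carbocycle fused to a five-membered ring that holds the ether oxygen. The path looked at here is the one with a trans ring fusion.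

Now the forecast. On the barrier the forecaster reasoned that the two partners were electronically mismatched. It expected the ketone on C3 to make the diene electron-poor, and it expected the plain alkene to bring no activation. The forecaster concluded that the barrier should be high, with only the entropic help of the tether to temper it.

On the lengths, the forecaster expected C4-C9 to be the shorter forming bond. It reasoned that the tether would pull those atoms together and that C9 was the more substituted end of the alkene. It expected C8-C2 to lag as the bond between the two unsubstituted termini.

On the look of the transition state, the forecaster pictured long forming bonds and a diene still largely intact. It judged that the transition state would be central.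

Now the calculation, starting with the height of the climb. Unless something else is named, an energy here is an electronic energy with zero-point energy at ωB97M-V/def2-TZVP on geometries from B3LYP-D3(BJ)/def2-SVP in the gas phase and a barrier is counted from the minimum at the reactant end of the path. For this step the calculation gives a barrier of 22.2 kcal/mol at ωB97M-V/def2-TZVP//B3LYP-D3(BJ)/def2-SVP in the gas phase, in electronic energy with zero-point energy, above the minimum at the reactant end of the path. The blind forecast of 29.0 kcal/mol for the barrier in electronic energy with zero-point energy above the minimum at the reactant end of the path at ωB97M-V/def2-TZVP//B3LYP-D3(BJ)/def2-SVP in the gas phase was 6.8 kcal/mol too high. End to end, the step carries a reaction energy of -39.6 kcal/mol at ωB97M-V/def2-TZVP//B3LYP-D3(BJ)/def2-SVP in the gas phase, in electronic energy with zero-point energy, between the minima at the two ends of the path. The path runs in one stage.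

Next, the geometry of the saddle point. The optimised structure has C4-C9 at 2.16 Å at the transition state. The forecast of 2.18 Å for C4-C9 was 0.02 Å too long, which counts as a hit. The other end of the diene shows C8-C2 at 2.37 Å. The forecast of 2.32 Å for C8-C2 was 0.05 Å too short, which counts as a hit. C4-C9 at the transition state, 2.16 Å, is shorter than C8-C2, 2.37 Å. The finished product carries C4-C9 at 1.53 Å at the product end of the path and C8-C2 at 1.54 Å.

Then the electronic side of the same structure. Charges are IAO charges and bond orders are Wiberg bond orders in the IAO basis, at B3LYP-D3(BJ)/def2-SVP. The diene terminus has C4 with a charge of -0.08 e at the reactant end of the path, set beside C4 with a charge of -0.08 e at the transition state. The alkene carbon facing it in the new bond has C9 with a charge of -0.14 e at the reactant end of the path, set beside C9 with a charge of -0.15 e at the transition state.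

The two new bonds show a C4-C9 bond order of 0.36 and a C8-C2 bond order of 0.31. Along the diene chain stand a C3-C6 bond order of 1.30, a C4-C3 bond order of 1.40 and a C6-C8 bond order of 1.58. The alkene carbons share a C9-C2 bond order of 1.53.

How far have the new bonds come? C4-C9 stands at 36% of its change in bond order, and C8-C2 stands at 31% of its change in bond order. On average the two forming bonds stand at 34% of their change in bond order, with a synchronicity of 0.92 at the transition state. The blind forecast that the transition state would be central does not hold: the transition state is early.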